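How far apart do the two barriers of this step lie, and what margin should I keep on a further step of its class?

Start with the groups on the reacting atoms in the step as drawn, `CC(C)/[N:1]=[C:9](\C)[N-:6][N+:4]#[C:5]c1ccc(Br)cc1>>CC(C)[n:1]1[c:9](C)[n:6][n:4][c:5]1-c1ccc(Br)cc1`. As drawn, from left to right, this step is a ring closure of an N-imidoyl nitrile imine to a 4H-1,2,4-triazole.

N1 carries an isopropyl group and is joined by a double bond to C9. C9 carries a methyl group, and its remaining single bond runs to N6. N6 bears a formal negative charge and is bonded to N4, which bears a formal positive charge. The two charges stand on neighbouring atoms, and the molecule as a whole is neutral. N4 is joined by a triple bond to C5, and C5 carries a para-bromophenyl group. These five atoms make an open chain, with N1 and C5 at its two ends.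

One bond forms, C5-N1, and it closes the chain into a five-membered ring of three nitrogens and two carbons. In the Kekulé form of the product, C9-N1 drops to a single bond and N6-C9 rises to a double bond. C5-N4 gives up its triple bond and is a double bond there. N1 now bears the isopropyl group and two ring bonds, C5 bears the para-bromophenyl group between N1 and N4, and C9 bears the methyl group between N1 and N6. Both formal charges are gone.

Measured from the reactant at its lowest located minimum, the two barriers share one level, B3LYP-D3(BJ)/def2-SVP, which also gave geometries and harmonic frequencies; the gas counts as ideal, 1 atm, 298.15 K; in this class one molecule passes through the saddle point. Zero-point energy, thermal enthalpy and entropy all change on the way up; the first two changes, and minus the temperature times the third, make the electronic barrier a free energy of activation. A correction of +0.9 kcal/mol leads from this step's barrier of 4.2 kcal/mol in electronic energy to 5.1 kcal/mol in free energy. The entropy term alone comes to +1.8 kcal/mol: a single molecule keeps its translation and nearly all its rotation on the way to the saddle point. Four in five of 65 counted steps of the class show a correction from 0.0 kcal/mol to +1.2 kcal/mol, median +0.6 kcal/mol; this step's correction lies inside that range. Once 0.6 kcal/mol was added, the electronic barrier came within the margin, 0.6 kcal/mol, of the barrier in free energy in at least four of five counted steps; estimate a further step likewise. Here: 4.2 kcal/mol plus 0.6 kcal/mol makes 4.8 kcal/mol, against 5.1 kcal/mol computed: 0.3 kcal/mol apart, inside the margin.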